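`C[Si](C)(C)[N:9]=[N+:3]=[N-:8].C/[CH:6]=[CH:5]\OC(F)(F)F`

I start with the ring of five atoms in which the bonds change: N9, N3, N8, C5 and C6. Here is the step as drawn: `C[Si](C)(C)[N:9]=[N+:3]=[N-:8].C/[CH:6]=[CH:5]\OC(F)(F)F>>C[Si](C)(C)[N:9]1[N:3]=[N:8][C@H:5](OC(F)(F)F)[C@@H:6]1C`. Three of those atoms come from the azide, and two come from the alkene. N9 carries the trimethylsilyl group. C6 carries a methyl group, and C5 carries the oxygen of the trifluoromethoxy group. Two bonds form: N9-C6 and N8-C5. C6-C5 drops to a single bond. N9-N3 drops to a single bond too.

The step drawn here, read from left to right, is a 1,3-dipolar cycloaddition of an azide to an alkene.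

I have one saddle point to place, and I want its height. What does "the barrier" mean here? Which kind of energy do I quote, and from which zero? How far does the number move when I switch the kind of energy? How far does it move when I switch the method on the same geometries? I fix the convention now. The setting, unless another is named: electronic energy, ωB97M-V/def2-TZVP//B3LYP-D3(BJ)/def2-SVP, the gas phase, with a barrier measured from the complex of the two partners. The calculation gives a 30.4 kcal/mol barrier in electronic energy above the complex of the two partners at ωB97M-V/def2-TZVP//B3LYP-D3(BJ)/def2-SVP in the gas phase.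

Now I walk through the kinds of energy, one at a time. Zero-point energy comes first, and I write down a 30.7 kcal/mol barrier in electronic energy with zero-point energy above the complex of the two partners at ωB97M-V/def2-TZVP//B3LYP-D3(BJ)/def2-SVP in the gas phase. Enthalpy is next, and I note a 29.4 kcal/mol barrier in enthalpy above the complex of the two partners at ωB97M-V/def2-TZVP//B3LYP-D3(BJ)/def2-SVP in the gas phase. Free energy comes after that, and the harmonic treatment gives a 34.5 kcal/mol barrier in free energy (harmonic, 1 atm) above the complex of the two partners at ωB97M-V/def2-TZVP//B3LYP-D3(BJ)/def2-SVP in the gas phase. Treating the low modes differently, I get a 32.7 kcal/mol barrier in free energy (low modes after Grimme, 1 atm) above the complex of the two partners at ωB97M-V/def2-TZVP//B3LYP-D3(BJ)/def2-SVP in the gas phase. One term remains. A standard state fixes the concentration or pressure at which each species is taken when its free energy is counted. Moving to the other standard state, I record a 34.5 kcal/mol barrier in free energy (harmonic, 1 M) above the complex of the two partners at ωB97M-V/def2-TZVP//B3LYP-D3(BJ)/def2-SVP in the gas phase. With the low modes treated as before, I record a 32.7 kcal/mol barrier in free energy (low modes after Grimme, 1 M) above the complex of the two partners at ωB97M-V/def2-TZVP//B3LYP-D3(BJ)/def2-SVP in the gas phase.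

Now I keep the geometries and switch the method. One set of structures, the saddle point and the minima on both sides as optimised at B3LYP-D3(BJ)/def2-SVP, gives a barrier in electronic energy above the complex of the two partners in the gas phase of 27.0 kcal/mol at B3LYP-D3(BJ)/def2-SVP, 30.1 kcal/mol at ωB97X-D/6-311+G(d,p), 30.1 kcal/mol at ωB97X-D/def2-SVP and 30.4 kcal/mol at ωB97M-V/def2-TZVP. One shift from the geometry's own level comes next: going from B3LYP-D3(BJ)/def2-SVP to ωB97X-D/6-311+G(d,p)//B3LYP-D3(BJ)/def2-SVP, in electronic energy in the gas phase, raises the barrier, counted from the complex of the two partners, by 3.1 kcal/mol. I note the second as well: going from B3LYP-D3(BJ)/def2-SVP to ωB97X-D/def2-SVP//B3LYP-D3(BJ)/def2-SVP, in electronic energy in the gas phase, raises the barrier, counted from the complex of the two partners, by 3.1 kcal/mol.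

Where does the step lead? The step has a -14.0 kcal/mol reaction energy in electronic energy between the minima at the two ends of the path at B3LYP-D3(BJ)/def2-SVP in the gas phase. It also has a -19.2 kcal/mol reaction energy in electronic energy between the minima at the two ends of the path at ωB97M-V/def2-TZVP//B3LYP-D3(BJ)/def2-SVP in the gas phase.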